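`Fc1c(F)c(F)c([N:1]=[N+:6]=[N-:7])c(F)c1F.N#C[C:5](C#N)=[CH2:4]`

All right, let us begin with what stands on the board. The azide carries a pentafluorophenyl ring on N1, with five fluorine atoms around that ring, and its chain runs on through N6 to the terminal N7. As drawn, N6 bears a formal positive charge and N7 a formal negative one. The alkene has a methylene end, C4, with two hydrogens on it, and its other carbon, C5, bears two cyano groups. Each molecule thus has its substituents at one end: the azide on N1, the alkene on C5.

Here is the step as drawn: `Fc1c(F)c(F)c([N:1]=[N+:6]=[N-:7])c(F)c1F.N#C[C:5](C#N)=[CH2:4]>>N#C[C:5]1(C#N)[N:7]=[N:6][N:1](c2c(F)c(F)c(F)c(F)c2F)[CH2:4]1`

The step drawn here, read from left to right, is a 1,3-dipolar cycloaddition of an azide to an alkene.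

Reading across the arrow, two bonds form: N1-C4 forms between the nitrogen with the aryl ring and the methylene carbon, and N7-C5 forms between the terminal nitrogen and the carbon with the cyano groups. C4-C5 drops to a single bond, and so does N1-N6. N7-N6 is drawn as a double bond on both sides of the arrow. The formal charges of the azide are gone from the drawn product. The ring in that product holds five atoms, three nitrogens and two carbons. In the drawn product C5 holds both cyano groups, C4 and N7, and C4 holds N1, C5 and two hydrogens.

Two conventions go up in the corner of the board as we turn to the path. Unless something else is named, an energy here is an electronic energy at B3LYP-D3(BJ)/def2-SVP in the gas phase and a barrier is counted from the complex of the two partners. The bond orders are of Wiberg's kind, in the IAO basis.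

We keep our eyes on two pairs of atoms, N1 with C4 and N7 with C5. At 24% of the stretch of the path in which the bonds change, the electronic energy at B3LYP-D3(BJ)/def2-SVP in the gas phase is 13.7 kcal/mol above the complex of the two partners, with N1-C4 at 2.22 Å (bond order 0.17), N7-C5 at 2.61 Å (0.07).

Where does the transition state lie? The transition state comes at 47% of the stretch of the path in which the bonds change.

How high is that transition state? The calculation gives a barrier of 19.1 kcal/mol at B3LYP-D3(BJ)/def2-SVP in the gas phase, in electronic energy, above the complex of the two partners. Beside it stands a barrier of 21.9 kcal/mol at ωB97M-V/def2-TZVP//B3LYP-D3(BJ)/def2-SVP in the gas phase, in electronic energy, above the complex of the two partners.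

How far along their way are the two forming bonds at the transition state? Early or late is judged here by the bond orders: on average the two forming bonds have come 38% of their way at the transition state (early under 40%, late over 60%), which makes it early; the place on the way, in per cent of the stretch, is a second measure.

We turn again to the same two pairs, N1 with C4 and N7 with C5, toward the far side of the stretch. At 96% of the stretch of the path in which the bonds change, the electronic energy at B3LYP-D3(BJ)/def2-SVP in the gas phase is 1.4 kcal/mol below the complex of the two partners, with N1-C4 at 1.50 Å (bond order 0.93), N7-C5 at 1.70 Å (0.80).

At 96% of that stretch the path is not yet at its end: the energy there lies 4.8 kcal/mol above the minimum at the product end of the path. The step as a whole comes with a -6.2 kcal/mol reaction energy at B3LYP-D3(BJ)/def2-SVP in the gas phase, in electronic energy, between the minima at the two ends of the path.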